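`CC(C)/[N:9]=[CH:2]/[O:1][C:6](C)=O>>CC(C)[N:9]([C:6](C)=O)[CH:2]=[O:1]`

`COC(OC)/[N:9]=[CH:2]/[O:1][C:6](C)=O>>COC(OC)[N:9]([CH:2]=[O:1])[C:6](C)=O`

The two reactions shown share their class: either one, taken from left to right as drawn, is a Mumm rearrangement.

The isopropyl member and the dimethoxymethyl member share one reacting core on the left-hand side: N9 is joined by a double bond to C2, C2 carries a hydrogen and O1, and O1 is bonded to C6, the carbonyl carbon of an acetyl group. Each left-hand side consists of this core and one further group on N9. On each right-hand side, N9 has three single bonds: one to C2, the carbon of a formyl group, one to C6 of the acetyl group, and one to that further group. The bond N9-C6 forms and the bond O1-C6 breaks. C2-O1 rises to a double bond and C2-N9 drops to a single bond. The one group that is changed is the substituent on N9: an isopropyl group in the isopropyl member, a dimethoxymethyl group in the dimethoxymethyl member. On both sides of each reaction it stands directly on N9, an atom whose bonds change. Its carbon bonded to N9 carries a hydrogen and two methyl groups in the isopropyl member, and a hydrogen and two methoxy groups in the dimethoxymethyl member.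

Which member has the lower, that is the more negative, reaction energy is said only for differences above 1.0 kcal/mol; only the kind of energy changes; level and medium stay B3LYP-D3(BJ)/def2-SVP and the gas phase; either member's reaction energy is a difference between the reactant and the product, each at its lowest located minimum: right-hand side less left-hand side; neither kind of energy has structures of its own: structures and harmonic frequencies are those of B3LYP-D3(BJ)/def2-SVP; the conditions behind a free energy are an ideal gas at 1 atm for each molecule, and 298.15 K.

For the reaction energy in electronic energy the calculation returns -16.6 kcal/mol for the isopropyl member and -18.0 kcal/mol for the dimethoxymethyl member, so that the dimethoxymethyl member lies 1.4 kcal/mol lower.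

In free energy the reaction energy of the isopropyl member is -14.5 kcal/mol and that of the dimethoxymethyl member -16.3 kcal/mol; the dimethoxymethyl member's reaction energy is the lower of the two, by 1.8 kcal/mol.

Run the dimethoxymethyl member's reaction forwards and the isopropyl member's backwards, on paper: the energy of that exchange is the dimethoxymethyl member's reaction energy less the isopropyl member's.

The shifts from electronic energy to free energy are +2.1 kcal/mol (the isopropyl member) and +1.7 kcal/mol (the dimethoxymethyl member); with its sign, the difference is -1.4 kcal/mol before and -1.8 kcal/mol after the change, 0.4 kcal/mol apart.

In this class, where 136 pairs of 109 reactions are counted, a pair's difference changes by a median of 0.6 kcal/mol, against 1.6 kcal/mol for a reaction energy alone, both as sizes; in eight pairs out of ten the change is 1.0 kcal/mol or less; for the 96 pairs that can be ranked in electronic energy, the ranking in free energy is the same in 91, reversed in none and too close to call in 5; that count includes this pair.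

For one more pair from the class, the difference in free energy can be put equal to the one in electronic energy, a rule that is off by 1.0 kcal/mol or less eight times out of ten; of the 96 ranked pairs the ranking survives in 91; single reaction energies are shifted at least twice as much, 1.6 kcal/mol against 0.6 kcal/mol in the median; agreement between the two settings is counted; the accuracy of the harmonic treatment is a separate matter.

Carried over unchanged, this pair's difference would be off by 0.4 kcal/mol, within the 1.0 kcal/mol allowed; and the dimethoxymethyl member keeps the lower reaction energy from electronic energy to free energy.

How often such an estimate holds was counted on some computed cases of the class; for further cases it may hold less often.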